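Take `N#CC[C:8](=[O:1])[CH2:6][SiH3:2]` and ask what is actually there. The carbonyl carbon C8 carries O1 and has two carbon neighbours: C6, a methylene that bears the silyl group through Si2, and a second methylene that ends in the cyano group. Oxygen and silicon stand at the two ends of a chain of four atoms, O1, C8, C6, Si2. What has to change to reach the other side? The drawing itself says: `N#CC[C:8](=[O:1])[CH2:6][SiH3:2]>>N#CC[C:8]([O:1][SiH3:2])=[CH2:6]`. The Si2-C6 bond breaks and the Si2-O1 bond forms. C6-C8 rises to a double bond, and C8-O1 drops to a single bond. The methylene with the cyano group keeps its bonds as drawn. The step drawn here, read from left to right, is a 1,3-shift of a silyl group from carbon to oxygen.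

None of this gives an energy, and three things have to be known. How high is the saddle point above the reactant? How does the product stand against the reactant? And how much of each number belongs to the level that produced it?

The saddle point and the minima on both sides were optimised at B3LYP-D3(BJ)/def2-SVP, and every other level here is a single point on those geometries. The setting, unless another is named: electronic energy, B3LYP-D3(BJ)/def2-SVP, the gas phase, with a barrier measured from the reactant at its lowest located minimum. For the step as drawn, the calculation finds a 34.0 kcal/mol barrier in electronic energy above the reactant at its lowest located minimum at B3LYP-D3(BJ)/def2-SVP in the gas phase. For the balance of the step, it has a reaction energy that comes to -5.9 kcal/mol in electronic energy between the reactant and the product, each at its lowest located minimum at B3LYP-D3(BJ)/def2-SVP in the gas phase.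

A sceptic does not stop at one level. Keep the basis set and change the functional: PBE0-D3(BJ)/def2-SVP is the next single point. On the structures already in hand, the step has a 32.6 kcal/mol barrier in electronic energy above the reactant at its lowest located minimum at PBE0-D3(BJ)/def2-SVP//B3LYP-D3(BJ)/def2-SVP in the gas phase. Its balance comes with a reaction energy that comes to -3.6 kcal/mol in electronic energy between the reactant and the product, each at its lowest located minimum at PBE0-D3(BJ)/def2-SVP//B3LYP-D3(BJ)/def2-SVP in the gas phase. What is the size of the shift? Going from B3LYP-D3(BJ)/def2-SVP to PBE0-D3(BJ)/def2-SVP//B3LYP-D3(BJ)/def2-SVP, in electronic energy in the gas phase, lowers the barrier, counted from the reactant at its lowest located minimum, by 1.4 kcal/mol.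

One more single point remains, with another functional and another basis set. What does it give for the saddle point? The calculation here has a 30.2 kcal/mol barrier in electronic energy above the reactant at its lowest located minimum at ωB97M-V/def2-TZVP//B3LYP-D3(BJ)/def2-SVP in the gas phase. And for the two ends of the step? They stand at a reaction energy that comes to -8.3 kcal/mol in electronic energy between the reactant and the product, each at its lowest located minimum at ωB97M-V/def2-TZVP//B3LYP-D3(BJ)/def2-SVP in the gas phase. The last thing to ask for is the shift against the geometry's own level: going from B3LYP-D3(BJ)/def2-SVP to ωB97M-V/def2-TZVP//B3LYP-D3(BJ)/def2-SVP, in electronic energy in the gas phase, lowers the barrier, counted from the reactant at its lowest located minimum, by 3.8 kcal/mol.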